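Bonds to settle in `[C-:8]#[O+:2].CC(=O)[C:4](=O)[NH:3]O>>CC(=O)[C:4](=O)[C:8](=[O:2])[NH:3]O`: C8-C4 and N3-C8 have to be made, and N3-C4 has to be broken. The class of this step gathers steps that start from two molecules, drawn from a public data set and recomputed at one level, in each of which, as here, a carbon-carbon bond forms, a carbon-nitrogen bond forms, a carbon-nitrogen bond breaks and a carbon-oxygen triple bond becomes a double bond. In the steps of one class the same bonds change and the same ones share an atom; the members have at most 10 non-hydrogen atoms.

Reading the drawing for my notes. One molecule is carbon monoxide, `[C-:8]#[O+:2]`: C8 carries the formal negative charge, O2 carries the formal positive charge, and C8-O2 is the triple bond between them. C8 has O2 as its one neighbour here. The other molecule is `CC(=O)[C:4](=O)[NH:3]O`, a hydroxamic acid with an acetyl group on its carbonyl carbon. That carbonyl carbon is C4, which bears a doubly bonded oxygen, the acetyl carbon and N3. N3 bears one hydrogen and a hydroxyl group, and N3-C4 is the amide bond of this molecule. At the transition state, C4, N3 and C8 form a ring of three, with O2 outside it. What is new in the product, `CC(=O)[C:4](=O)[C:8](=[O:2])[NH:3]O`, is C8 standing between C4 and N3. C8 bears O2, C4 and N3; C8-O2 is a double bond there, and the product carries no formal charges. C4 bears C8 where it bore N3, and N3 bears C8 where it bore C4. The acetyl carbon, C4 and C8 make three carbonyl carbons in a row.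

B3LYP-D3(BJ)/def2-SVP for energies, geometries and harmonic frequencies alike, ideal gases at 298.15 K and 1 atm each; in this class two molecules meet at the saddle point, and barriers count from the separated molecules. To the electronic barrier are added the changes in zero-point energy and thermal enthalpy and the entropy term, which is minus the temperature times the change in entropy. This step's barrier is 51.3 kcal/mol in electronic energy and 62.6 kcal/mol in free energy: a correction of +11.3 kcal/mol. Two molecules become one unit at the saddle point, so free motion turns into vibration: the entropy term alone comes to +11.7 kcal/mol. The class is counted over 66 steps: their median correction is +10.5 kcal/mol, and four in five of them fall between +9.5 kcal/mol and +11.4 kcal/mol; the step told here lies inside that range. With only the electronic barrier of a further step in hand: add 10.5 kcal/mol, keep 1.0 kcal/mol as margin; at least four of five counted steps lay inside. Tried on this step: 51.3 kcal/mol and 10.5 kcal/mol add up to 61.8 kcal/mol; the calculation gives 62.6 kcal/mol: 0.8 kcal/mol off, inside the margin.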